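`O=c1[nH]c([NH2:4])[cH:1]o1`

Look at the ring of atoms in which the bonds change: at the saddle point the reacting atoms form a ring of four atoms, and C1, H1 and N4 are three of its members. What closes it? The ring carbon that carries the amino group, which is bonded both to N4 and to C1. Here is the whole step with its labels: `O=c1[nH]c([NH2:4])[cH:1]o1>>O=c1[nH]c([NH3+:4])[c-:1]o1`.

Read the reactant `[NH2:4]c1[cH:1]oc(=O)[nH]1` as drawn. C1 is a ring carbon next to the ring oxygen, and it holds H1. N4 is the nitrogen of the amino group on the neighbouring carbon. What has to happen? C1-H1 breaks, and N4-H1 forms. The hydrogen moves from carbon to nitrogen within one molecule. In the product `[NH3+:4]c1[c-:1]oc(=O)[nH]1` you see the formal charges that this leaves: a plus on N4, which now bears three hydrogens, and a minus on C1, which now bears none.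

So you have two questions. How high is the climb to that four-membered ring, and what does the charged product cost against the reactant? For every energy that comes now, the level is B3LYP-D3(BJ)/def2-SVP in the gas phase and the energies are given in electronic energy, unless something else is named; a barrier is counted from the minimum at the reactant end of the path.

At the geometry's own level the calculation gives a barrier of 81.8 kcal/mol in electronic energy above the minimum at the reactant end of the path at B3LYP-D3(BJ)/def2-SVP in the gas phase. For the second question it gives a reaction energy in electronic energy between the minima at the two ends of the path at B3LYP-D3(BJ)/def2-SVP in the gas phase that comes to 73.2 kcal/mol.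

Now you change the level and ask how much the number moves. Start by taking the dispersion term away: the calculation then gives a barrier of 82.0 kcal/mol in electronic energy above the minimum at the reactant end of the path at B3LYP/def2-SVP//B3LYP-D3(BJ)/def2-SVP in the gas phase. What is the size of that move? At B3LYP-D3(BJ)/def2-SVP, in electronic energy, the D3(BJ) dispersion term moves the barrier, counted from the minimum at the reactant end of the path, by 0.2 kcal/mol, which counts as about the same.

Next in line, the calculation gives a barrier of 83.3 kcal/mol in electronic energy above the minimum at the reactant end of the path at M06-2X/def2-TZVP//B3LYP-D3(BJ)/def2-SVP in the gas phase. Against the starting level, going from B3LYP-D3(BJ)/def2-SVP to M06-2X/def2-TZVP//B3LYP-D3(BJ)/def2-SVP, in electronic energy in the gas phase, raises the barrier, counted from the minimum at the reactant end of the path, by 1.5 kcal/mol. The product end comes out there as a reaction energy in electronic energy between the minima at the two ends of the path at M06-2X/def2-TZVP//B3LYP-D3(BJ)/def2-SVP in the gas phase that comes to 71.4 kcal/mol.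

One name remains, and for it the calculation gives a barrier of 82.2 kcal/mol in electronic energy above the minimum at the reactant end of the path at ωB97M-V/def2-TZVP//B3LYP-D3(BJ)/def2-SVP in the gas phase. For the product end you get a reaction energy in electronic energy between the minima at the two ends of the path at ωB97M-V/def2-TZVP//B3LYP-D3(BJ)/def2-SVP in the gas phase that comes to 70.2 kcal/mol. And the shift of the barrier? Going from B3LYP-D3(BJ)/def2-SVP to ωB97M-V/def2-TZVP//B3LYP-D3(BJ)/def2-SVP, in electronic energy in the gas phase, moves the barrier, counted from the minimum at the reactant end of the path, by 0.4 kcal/mol, which counts as about the same.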